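`CC1(C)C(=O)[NH:8][CH2:4]1`

Note to self on the bond changes: C4-H4a breaks, C4-H4b breaks, and H4a-H4b forms. Both hydrogens sit on the same carbon, C4, the ring methylene next to N8 in the four-membered lactam `CC1(C)C(=O)[NH:8][CH2:4]1`. They leave as `[H][H]`, and what remains is `CC1(C)C(=O)[NH+:8]=[C-:4]1`, drawn with a negative formal charge on C4 and a positive one on N8. In the drawing, C4-N8 rises to a double bond. The whole step is `CC1(C)C(=O)[NH:8][CH2:4]1>>CC1(C)C(=O)[NH+:8]=[C-:4]1.[H][H]`.

At the saddle point the reacting atoms C4, H4a and H4b form a ring of three atoms. Nothing else in the molecule changes its bonding as drawn: the two methyl groups, the quaternary carbon and the carbonyl group stay as they are.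

The saddle point and the minima on both sides were optimised at B3LYP-D3(BJ)/def2-SVP; every other level is a single point on those geometries.

Questions for these notes. How high is the barrier for pulling two hydrogens off one carbon? How much energy does the step cost from end to end? How much does each answer move when the level changes?

Convention before any number: energies are given in electronic energy at B3LYP-D3(BJ)/def2-SVP in the gas phase, unless something else is named, and a barrier is counted from the minimum at the reactant end of the path.

At the geometry's own level the calculation gives a barrier of 90.4 kcal/mol in electronic energy above the minimum at the reactant end of the path at B3LYP-D3(BJ)/def2-SVP in the gas phase. For the end-to-end cost it gives a reaction energy of 76.0 kcal/mol in electronic energy between the minima at the two ends of the path at B3LYP-D3(BJ)/def2-SVP in the gas phase.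

Same functional with the dispersion term taken out. The calculation gives a barrier of 91.1 kcal/mol in electronic energy above the minimum at the reactant end of the path at B3LYP/def2-SVP//B3LYP-D3(BJ)/def2-SVP in the gas phase, and alongside it a reaction energy of 75.2 kcal/mol in electronic energy between the minima at the two ends of the path at B3LYP/def2-SVP//B3LYP-D3(BJ)/def2-SVP in the gas phase. On the dispersion term itself: at B3LYP-D3(BJ)/def2-SVP, in electronic energy, the D3(BJ) dispersion term moves the barrier, counted from the minimum at the reactant end of the path, by 0.6 kcal/mol, which counts as about the same.

Next functional, with the triple-zeta basis. Here the calculation gives a barrier of 96.9 kcal/mol in electronic energy above the minimum at the reactant end of the path at M06-2X/def2-TZVP//B3LYP-D3(BJ)/def2-SVP in the gas phase. As a shift, going from B3LYP-D3(BJ)/def2-SVP to M06-2X/def2-TZVP//B3LYP-D3(BJ)/def2-SVP, in electronic energy in the gas phase, raises the barrier, counted from the minimum at the reactant end of the path, by 6.5 kcal/mol. The reaction energy comes out as a reaction energy of 74.4 kcal/mol in electronic energy between the minima at the two ends of the path at M06-2X/def2-TZVP//B3LYP-D3(BJ)/def2-SVP in the gas phase.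

Third functional, same triple-zeta basis. The calculation gives a barrier of 94.6 kcal/mol in electronic energy above the minimum at the reactant end of the path at ωB97M-V/def2-TZVP//B3LYP-D3(BJ)/def2-SVP in the gas phase. As a shift, going from B3LYP-D3(BJ)/def2-SVP to ωB97M-V/def2-TZVP//B3LYP-D3(BJ)/def2-SVP, in electronic energy in the gas phase, raises the barrier, counted from the minimum at the reactant end of the path, by 4.1 kcal/mol. The end-to-end cost from the calculation is a reaction energy of 73.0 kcal/mol in electronic energy between the minima at the two ends of the path at ωB97M-V/def2-TZVP//B3LYP-D3(BJ)/def2-SVP in the gas phase.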